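Look at what sits on and next to the reacting atoms in `N#C[c:9]1[cH:7][cH:5]o[cH:3]1.O=C1C=C(Br)C(=O)[CH:1]=[CH:4]1>>N#C[C:9]1=[CH:7][C@@H:5]2O[C@H:3]1[C@H:4]1C(=O)C=C(Br)C(=O)[C@@H:1]21`. On the diene, C3 and C5 each carry a hydrogen and each is bonded to the ring oxygen. The cyano group stands on C9, right beside C3, while C7, beside C5, carries a hydrogen. On the dienophile, C1 and C4 each carry a hydrogen and each is bonded to a ring carbonyl carbon. The bromine stands on the ring's other carbon-carbon double bond, on the carbon next to the carbonyl that is bonded to C1.

As drawn, from left to right, this step is a Diels-Alder reaction.

Two bonds form, C5-C1 and C3-C4. C1-C4 drops to a single bond, C5-C7 and C9-C3 each drop to a single bond, and C7-C9 rises to a double bond. The saddle point and the minima on both sides were optimised at B3LYP-D3(BJ)/def2-SVP. That saddle point is exo, with the reacting atoms in a ring of six atoms. The other two levels, B3LYP-D3(BJ)/6-31G(d) and M06-2X/6-31G(d), are single points on those geometries.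

A chemist planning this step wants a number for the barrier. How much does that number depend on the level it is quoted at? What does a change of basis set alone do to it, and what does a change of functional and basis set do?

The setting, unless another is named: electronic energy, B3LYP-D3(BJ)/def2-SVP, the gas phase, with a barrier measured from the separated molecules.

Take the basis set alone: from B3LYP-D3(BJ)/def2-SVP to B3LYP-D3(BJ)/6-31G(d)//B3LYP-D3(BJ)/def2-SVP the barrier, counted from the separated molecules, moves by 0.9 kcal/mol: the two values count as about the same; both barriers are in electronic energy in the gas phase. The next level swaps the functional as well, and from B3LYP-D3(BJ)/def2-SVP to M06-2X/6-31G(d)//B3LYP-D3(BJ)/def2-SVP the barrier, counted from the separated molecules, moves by 0.5 kcal/mol: the two values count as about the same; both barriers are in electronic energy in the gas phase.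

And the height itself? The barrier in electronic energy above the separated molecules in the gas phase, always with the saddle point and the minima on both sides as optimised at B3LYP-D3(BJ)/def2-SVP, comes to 14.1 kcal/mol at B3LYP-D3(BJ)/def2-SVP, 13.2 kcal/mol at B3LYP-D3(BJ)/6-31G(d) and 14.6 kcal/mol at M06-2X/6-31G(d).

What about the two ends of the path? Going from the two starting molecules to `N#CC1=C[C@@H]2O[C@H]1[C@H]1C(=O)C=C(Br)C(=O)[C@H]12`, the calculation has a reaction energy of -6.3 kcal/mol in electronic energy between the separate, relaxed molecules of the two sides at B3LYP-D3(BJ)/def2-SVP in the gas phase. The first single point gives a reaction energy of -7.9 kcal/mol in electronic energy between the separate, relaxed molecules of the two sides at B3LYP-D3(BJ)/6-31G(d)//B3LYP-D3(BJ)/def2-SVP in the gas phase. The second single point gives a reaction energy of -11.7 kcal/mol in electronic energy between the separate, relaxed molecules of the two sides at M06-2X/6-31G(d)//B3LYP-D3(BJ)/def2-SVP in the gas phase.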